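What is the barrier of the step `COC(=O)[CH:4]=[N+:5]=[N-:2].COC(=O)C[C:3](C)=[CH2:1]>>COC(=O)C[C@:3]1(C)[C@H:4](C(=O)OC)[N:5]=[N:2][CH2:1]1`, and how does its value depend on the kind of energy and on the starting point of the count?

C4 carries a hydrogen and an ester group, and it is joined to N5, which is joined to the terminal N2. C3 carries a methyl group and a methylene arm that ends in an ester group, and it is double-bonded to the methylene end C1. Two bonds form, C4-C3 and N2-C1, and a ring of five atoms closes. C4-N5 and C3-C1 each drop to a single bond.

As drawn, from left to right, this step is a 1,3-dipolar cycloaddition of a diazo compound to an alkene.

The forecaster reasoned that the ester group on C4 would make the dipole the electron-accepting partner. It reasoned that C4 would have to approach the substituted carbon C3 and that this approach would cost energy. The barrier was expected to sit above that of an unsubstituted parent pair. The forecaster reasoned that turning pi bonds into two sigma bonds should make the step strongly downhill. It expected the quaternary centre and the lost ester conjugation to trim that release.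

Now the numbers. Unless something else is named, an energy here is an electronic energy at ωB97M-V/def2-TZVP on geometries from B3LYP-D3(BJ)/def2-SVP in the gas phase and a barrier is counted from the separated molecules.

The calculation gives a 20.8 kcal/mol barrier above the separated molecules, in electronic energy at ωB97M-V/def2-TZVP//B3LYP-D3(BJ)/def2-SVP in the gas phase. The blind forecast of 21.0 kcal/mol for the barrier in electronic energy above the separated molecules at ωB97M-V/def2-TZVP//B3LYP-D3(BJ)/def2-SVP in the gas phase turned out 0.2 kcal/mol too high, which counts as a hit.

The answer changes with the kind of energy. The first correction brings a 21.9 kcal/mol barrier above the separated molecules, in electronic energy with zero-point energy at ωB97M-V/def2-TZVP//B3LYP-D3(BJ)/def2-SVP in the gas phase. Next stands a 21.4 kcal/mol barrier above the separated molecules, in enthalpy at ωB97M-V/def2-TZVP//B3LYP-D3(BJ)/def2-SVP in the gas phase. The step to free energy brings a 35.3 kcal/mol barrier above the separated molecules, in free energy (harmonic, 1 atm) at ωB97M-V/def2-TZVP//B3LYP-D3(BJ)/def2-SVP in the gas phase.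

The treatment of low modes after Grimme places each vibration's entropy between that of a harmonic oscillator and that of a free rotor, closer to the rotor the softer the vibration, while zero-point energy and enthalpy stay harmonic. With that treatment the saddle point stands at a 36.1 kcal/mol barrier above the separated molecules, in free energy (low modes after Grimme, 1 atm) at ωB97M-V/def2-TZVP//B3LYP-D3(BJ)/def2-SVP in the gas phase. With the other standard state the harmonic count comes to a 33.4 kcal/mol barrier above the separated molecules, in free energy (harmonic, 1 M) at ωB97M-V/def2-TZVP//B3LYP-D3(BJ)/def2-SVP in the gas phase. The low-mode count there comes to a 34.2 kcal/mol barrier above the separated molecules, in free energy (low modes after Grimme, 1 M) at ωB97M-V/def2-TZVP//B3LYP-D3(BJ)/def2-SVP in the gas phase.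

The answer also changes with the starting point. The count can begin at the complex of the two partners, the minimum at the reactant end of the path. From there the calculation has a 25.7 kcal/mol barrier above the complex of the two partners, in electronic energy at ωB97M-V/def2-TZVP//B3LYP-D3(BJ)/def2-SVP in the gas phase. The same start carries a 27.7 kcal/mol barrier above the complex of the two partners, in free energy (low modes after Grimme, 1 atm) at ωB97M-V/def2-TZVP//B3LYP-D3(BJ)/def2-SVP in the gas phase. Counted from the complex of the two partners the barrier in electronic energy at B3LYP-D3(BJ)/def2-SVP in the gas phase is 7.5 kcal/mol higher than counted from the separated molecules. Keep basis-set superposition in mind: with a double-zeta basis, partners that sit close use each other's basis functions, so the complex and the saddle point both come out a few kcal/mol too low relative to the separated molecules.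

What remains is where the step leads. The path ends with a reaction energy of -26.1 kcal/mol between the minima at the two ends of the path, in electronic energy at ωB97M-V/def2-TZVP//B3LYP-D3(BJ)/def2-SVP in the gas phase. A second figure is a reaction energy of -17.7 kcal/mol between the minima at the two ends of the path, in electronic energy at B3LYP-D3(BJ)/def2-SVP in the gas phase. The last figure is a reaction energy of -33.3 kcal/mol between the separate, relaxed molecules of the two sides, in electronic energy at ωB97M-V/def2-TZVP//B3LYP-D3(BJ)/def2-SVP in the gas phase. The blind forecast of -33.0 kcal/mol for the reaction energy in electronic energy between the separate, relaxed molecules of the two sides at ωB97M-V/def2-TZVP//B3LYP-D3(BJ)/def2-SVP in the gas phase turned out 0.3 kcal/mol too high, which counts as a hit.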